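Two groups sit on the ring of the reactant in `C[n:7]1[n:8][n:6][c:4](-c2ccc(-c3ccc(F)cc3)cc2)[n:9]1>>C[N-:7][N+:9]#[C:4]c1ccc(-c2ccc(F)cc2)cc1.[N:8]#[N:6]`: a methyl group on N7 and, on C4, a benzene ring that bears at its para position a second benzene ring, itself with fluorine para to the link between the two. As drawn, from left to right, this step is a loss of dinitrogen from a 2,5-disubstituted tetrazole to a nitrile imine.

The tetrazole is a five-membered ring of four nitrogen atoms and one carbon atom. Going round it, N7 is bonded to N8, N8 to N6, N6 to C4, C4 to N9, and N9 back to N7. The ring carbon C4 thus stands between N6 and N9, and the methyl-bearing N7 stands between N8 and N9. The atoms N8, N6 and N9 carry no substituent. Written with localised bonds, the ring has double bonds at N8-N6 and C4-N9, and a single bond at each of C4-N6 and N7-N8.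

Two ring bonds break, C4-N6 and N7-N8. Each of them ties one atom of the adjacent pair N8 and N6 to the rest of the ring, so that pair leaves as one unit. The drawing fixes which bonds change and leaves their sequence open. N8-N6 rises to a triple bond, which gives the dinitrogen `N#N`. In the nitrile imine `C[N-:7][N+:9]#[C:4]c1ccc(-c2ccc(F)cc2)cc1`, what is new is the open chain: C4-N9 rises to a triple bond, N9 bears a formal positive charge, and N7, with its methyl group, bears a formal negative charge. The two benzene rings and the fluorine are drawn alike on both sides, with the first ring still on C4.

In this class one molecule passes through the saddle point; level, geometries and harmonic frequencies: B3LYP-D3(BJ)/def2-SVP, gas phase; both barriers count from the reactant at its lowest located minimum. Vibrations keep half a quantum each even at absolute zero: the zero-point energy; its change on the way to the saddle point goes into the barrier. A correction of -3.8 kcal/mol leads from 44.0 kcal/mol in electronic energy to 40.2 kcal/mol with zero-point energy. In the 197 reactions counted for this class the median correction is -3.7 kcal/mol, four in five from -3.9 kcal/mol to -3.6 kcal/mol. Among these reactions a correction of -3.7 kcal/mol brought the electronic barrier to the one with zero-point energy, within a margin of 0.2 kcal/mol, in at least four cases in five. 44.0 kcal/mol less 3.7 kcal/mol leaves 40.3 kcal/mol; computed: 40.2 kcal/mol; the gap, 0.1 kcal/mol, lies inside the margin.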